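Could you walk me through how these two molecules join, and where the barrier lies on the way?

Gladly, and we will take it slowly, starting at the reactant end, where every bond still stands as drawn. The step as a whole is `c1csc([C:5]#[N+:1][O-:9])c1.N#C/[CH:6]=[CH:3]/Cl>>N#C[C@H:6]1[C:5](c2cccs2)=[N:1][O:9][C@@H:3]1Cl`. Take the left side one molecule at a time. One is `c1csc([C:5]#[N+:1][O-:9])c1`: a thiophene ring is attached through one of its carbons to C5, C5 is joined to N1 by a triple bond, and N1 carries O9. N1 bears a formal plus charge and O9 a formal minus charge. The other is `N#C/[CH:6]=[CH:3]/Cl`: C6 and C3 share a double bond, C6 carries the cyano group and C3 carries the chlorine.

As drawn, from left to right, this step is a 1,3-dipolar cycloaddition of a nitrile oxide to an alkene.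

Now compare the two sides of the arrow atom by atom. On the right, C5 is bonded to C6 and O9 is bonded to C3, so two new bonds form, C5-C6 and O9-C3. C6-C3 drops to a single bond. C5-N1, drawn triple on the left, stands double on the right. The formal charges on N1 and O9 are gone from the right side. The new ring in the drawn product has five members. Its atoms, going round, are C5, N1, O9, C3 and C6. The thiophene ring stays on C5, the cyano group on C6 and the chlorine on C3.

The path has a single stage. For the numbers that come next, unless something else is named, barriers are counted from the complex of the two partners and given in electronic energy, in the gas phase, at B3LYP-D3(BJ)/def2-SVP. In the same way, the bond orders are of Wiberg's kind, in the IAO basis and the charges are IAO charges.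

Keep your eye on the atoms of the two new bonds. What do C5-C6 and O9-C3 measure partway up? 27% of the way along the stretch of the path in which the bonds change, the electronic energy at B3LYP-D3(BJ)/def2-SVP in the gas phase lies 17.5 kcal/mol above the complex of the two partners; C5-C6 measures 2.31 Å (bond order 0.18), O9-C3 measures 2.23 Å (0.20).

Where does the transition state lie? The transition state comes at 37% of the stretch of the path in which the bonds change.

How high does that saddle point stand? The calculation gives a barrier of 18.6 kcal/mol at B3LYP-D3(BJ)/def2-SVP in the gas phase, in electronic energy, above the complex of the two partners. On the same geometry, a second level gives a barrier of 19.2 kcal/mol at ωB97M-V/def2-TZVP//B3LYP-D3(BJ)/def2-SVP in the gas phase, in electronic energy, above the complex of the two partners.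

How far, in bond order, have the two forming bonds come at that saddle point? At the transition state the two forming bonds stand, on average, at 30% of their change in bond order; under 40% counts as early and over 60% as late, so it is early; the per cent of the stretch measures something else, the place on the way.

Now turn once more to the new bonds C5-C6 and O9-C3, on the far side of the saddle point. 96% of the way along the stretch of the path in which the bonds change, the electronic energy at B3LYP-D3(BJ)/def2-SVP in the gas phase lies 18.5 kcal/mol below the complex of the two partners; C5-C6 measures 1.60 Å (bond order 0.90), O9-C3 measures 1.52 Å (0.89).

At 96% of that stretch the path is not yet at its end: the energy there lies 11.2 kcal/mol above the minimum at the product end of the path. For the step as a whole the calculation finds a reaction energy of -29.7 kcal/mol at B3LYP-D3(BJ)/def2-SVP in the gas phase, in electronic energy, between the minima at the two ends of the path. This step's reaction energy is better taken from ωB97M-V/def2-TZVP, which on the same geometries gives -40.6 kcal/mol.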